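Problem. A methyl group and a hydroxyl hydrogen are handed from one molecule to another: `C=C(C)[C:4](O)=[O:2].N[CH:7]([OH:3])[CH3:1]>>N[CH:7]=[O:3].C=C(C)[C:4](O)([OH:2])[CH3:1]`. How high is the barrier, and which of the two carbon-carbon bonds, C7-C1 or C1-C4, is further along at the transition state? The energies are electronic energies at B3LYP-D3/TZVP in the gas phase, each side as the set optimised it, each molecule on its own: the energies and the saddle point come from the RGD1 data set, which assigned the saddle point to this reaction with a trained classifier and reports no path followed from it at a DFT level. Ours are the bond orders (Wiberg, IAO basis) and the IAO charges, at B3LYP-D3(BJ)/def2-SVP on the set's geometries.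

Solution. Read the drawn structures. In the amino alcohol `[CH3:1][CH:7](N)[OH:3]`, C7 carries the amino group, the methyl carbon C1 and the hydroxyl oxygen O3 with H3. In the acid `C=C(C)[C:4](=[O:2])O`, C4 is the carboxyl carbon and O2 its doubly bonded oxygen. In the products, C1 sits on C4 and the former H3 on O2. So C1-C4 forms and H3-O2 forms, while C7-C1 breaks and O3-H3 breaks. C7-O3 rises to a double bond and C4-O2 drops to a single bond. The reacting atoms form a ring of six at the saddle point.

The forecaster reasoned that handing over a saturated methyl carbon should be the hard part. It reasoned that a methyl group has no round orbital to bridge two carbons the way a hydrogen can. The forecaster thought the amino group and the proton shift would help somewhat, but it expected a very high barrier all the same. The forecaster expected C1-C4 to be long at the saddle point, since it pictured the carbon transfer as late. It expected the O3-H3 bond to be stretched, with H3 roughly between the two oxygens.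

For the climb the calculation gives a barrier of 61.4 kcal/mol above the separate reactants. On that height: the blind forecast of 58.0 kcal/mol for the barrier was 3.4 kcal/mol too low. The two sides differ by a 1.8 kcal/mol reaction energy. The way back has a reverse barrier above the separate products that comes to 59.6 kcal/mol.

Now the geometry of the ring. The optimised saddle point has C1-C4 at 2.46 Å and H3-O2 at 1.21 Å and C7-C1 at 2.40 Å and O3-H3 at 1.16 Å at the transition state. The forecast of 2.20 Å for C1-C4 was 0.26 Å too short. For the hydroxyl bond, the forecast of 1.20 Å for O3-H3 was 0.04 Å too long, which counts as a hit.

Next, how far each carbon-carbon bond has changed: C7-C1 has made 68% of its change in bond order, and C1-C4 has made 29% of its change in bond order. At the transition state, C7-C1 is further along than C1-C4. For the hydrogen, O3-H3 and H3-O2 are about equally far along at the transition state.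

The answer: a barrier of 61.4 kcal/mol above the separate reactants at B3LYP-D3/TZVP; C7-C1 further along than C1-C4 at the transition state. A second calculation, at the more reliable ωB97M-V/def2-TZVP//B3LYP-D3(BJ)/def2-SVP and with each molecule at its lowest located minimum, gives this step a forward barrier of 69.3 kcal/mol.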